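`C[c:6]1[n:7][cH:9][cH:4][n:2][n:11]1.N#CC[CH:3]=[CH2:1]`

Two new bonds have to be made in this step, C6-C1 and C4-C3, and nothing else on the drawing comes fully apart. Let's read the partners. In the six-membered ring of `C[c:6]1[n:7][cH:9][cH:4][n:2][n:11]1`, C6 carries the methyl group, and C4 lies three ring bonds away from it in either direction. In `[CH2:1]=[CH:3]CC#N`, C1 and C3 are the two carbons of the double bond, and C1-C3 drops to a single bond. What becomes of the ring? In the product, `C[C@@:6]12[CH2:1][C@H:3](CC#N)[C@@H:4]([CH:9]=[N:7]1)[N:2]=[N:11]2`, N7-C9 and N11-N2 are drawn as double bonds, while C6-N7, C6-N11, N2-C4 and C9-C4 stand as single bonds.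

The saddle point and the minima on both sides were optimised at B3LYP-D3(BJ)/def2-SVP, and every other level you meet today is a single point on those geometries. You have three questions to keep in mind. How high is the barrier at the geometry's own level? What do the other levels give? And how far does each one stand from that starting figure?

Unless something else is named, an energy here is an electronic energy at B3LYP-D3(BJ)/def2-SVP in the gas phase, and a barrier is counted from the separated molecules. For this saddle point, the calculation has a barrier in electronic energy above the separated molecules at B3LYP-D3(BJ)/def2-SVP in the gas phase that comes to 17.3 kcal/mol. Now the other levels, one at a time. Begin the round with a barrier in electronic energy above the separated molecules at M06-2X/6-31G(d)//B3LYP-D3(BJ)/def2-SVP in the gas phase that comes to 16.7 kcal/mol. The next two levels share a functional and differ in basis set. Here you find a barrier in electronic energy above the separated molecules at PBE0-D3(BJ)/def2-SVP//B3LYP-D3(BJ)/def2-SVP in the gas phase that comes to 13.8 kcal/mol. Its partner brings a barrier in electronic energy above the separated molecules at PBE0-D3(BJ)/def2-TZVP//B3LYP-D3(BJ)/def2-SVP in the gas phase that comes to 16.5 kcal/mol. The round closes with a barrier in electronic energy above the separated molecules at ωB97M-V/def2-TZVP//B3LYP-D3(BJ)/def2-SVP in the gas phase that comes to 20.8 kcal/mol.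

And the two ends of the step? At the geometry's own level, you have a -15.0 kcal/mol reaction energy in electronic energy between the separate, relaxed molecules of the two sides at B3LYP-D3(BJ)/def2-SVP in the gas phase. The single points then bring a -21.6 kcal/mol reaction energy in electronic energy between the separate, relaxed molecules of the two sides at M06-2X/6-31G(d)//B3LYP-D3(BJ)/def2-SVP in the gas phase. Next stands a -24.2 kcal/mol reaction energy in electronic energy between the separate, relaxed molecules of the two sides at PBE0-D3(BJ)/def2-SVP//B3LYP-D3(BJ)/def2-SVP in the gas phase. Then comes a -20.4 kcal/mol reaction energy in electronic energy between the separate, relaxed molecules of the two sides at PBE0-D3(BJ)/def2-TZVP//B3LYP-D3(BJ)/def2-SVP in the gas phase. The round ends with a -18.9 kcal/mol reaction energy in electronic energy between the separate, relaxed molecules of the two sides at ωB97M-V/def2-TZVP//B3LYP-D3(BJ)/def2-SVP in the gas phase.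

What about the distance of each barrier from the starting figure? Take the levels in the same order. Going from B3LYP-D3(BJ)/def2-SVP to M06-2X/6-31G(d)//B3LYP-D3(BJ)/def2-SVP, in electronic energy in the gas phase, moves the barrier, counted from the separated molecules, by 0.6 kcal/mol, which counts as about the same. Now the pair with the shared functional. Going from B3LYP-D3(BJ)/def2-SVP to PBE0-D3(BJ)/def2-SVP//B3LYP-D3(BJ)/def2-SVP, in electronic energy in the gas phase, lowers the barrier, counted from the separated molecules, by 3.6 kcal/mol. For its partner, going from B3LYP-D3(BJ)/def2-SVP to PBE0-D3(BJ)/def2-TZVP//B3LYP-D3(BJ)/def2-SVP, in electronic energy in the gas phase, moves the barrier, counted from the separated molecules, by 0.8 kcal/mol, which counts as about the same. That leaves one level. Going from B3LYP-D3(BJ)/def2-SVP to ωB97M-V/def2-TZVP//B3LYP-D3(BJ)/def2-SVP, in electronic energy in the gas phase, raises the barrier, counted from the separated molecules, by 3.5 kcal/mol.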